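`O=C(NCC1CC1)[C@@H]1CCC[CH2:3][C@@H:2]1[C:7](=[O:6])[NH:8][c:5]1cc(Cl)cc(Cl)[cH:1]1`

A: A cyclohexane ring carries amide groups on neighbouring carbons: one runs through a methylene to a cyclopropyl ring, the other, at C2, through C7 and N8 to a dichlorophenyl ring. Here it is: `O=C(NCC1CC1)[C@@H]1CCC[CH2:3][C@@H:2]1[C:7](=[O:6])[NH:8][c:5]1cc(Cl)cc(Cl)[cH:1]1`

B: The moving part is C7-N8, the bond between carbonyl carbon C7 and N8, which carries H8 and the aryl carbon C5. What happens here is a turn around the carbon-nitrogen bond of an N-aryl amide.

A: H8 and C5 trade places: H8 is on the side of O6 before the turn, C5 after the turn.

B: OrbMol v2 (a neural network potential) produced the geometries and energies.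

A: The forecaster had the drawing, the type of step and a note on the start, and no number. It read the start as the less favoured cis-type amide, with the aryl ring forced out of the amide plane by the branched ring carbon C2, and it judged the motion downhill. It pictured the end as the ordinary trans-type anilide, its aryl ring lying almost coplanar with the ortho hydrogen on C1 touching O6, and it saw H8 reaching toward the neighbouring carbonyl for an internal hydrogen bond that the electron-poor ring would strengthen. It reasoned that the nitrogen shared its lone pair with the aryl ring, which weakened donation to the carbonyl, and that the raised start took the gap off the barrier of the favoured form. It supposed too that at the saddle point resonance would be lost, the nitrogen would pyramidalize and C7-N8 would stretch.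

B: Barriers start from the starting form, as gas-phase electronic energy, except where stated. The computation yields a saddle point 12.5 kcal/mol above the start in electronic energy. The path began from a single starting conformer.

A: And the far end?

B: The step ends 5.6 kcal/mol below its start in electronic energy. In free energy at 298 K, the end minus the start is -5.1 kcal/mol. The profile also holds a barrier of 18.1 kcal/mol in electronic energy for the way back. The thermal correction gives 12.1 kcal/mol as the free energy of activation at 298 K and one atmosphere (low modes treated after Grimme).

A: What happens on the axis?

B: Before the turn C7-N8 is 1.37 Å, at the saddle point 1.44 Å, after the turn 1.37 Å. The angle sum at N8 reads about 340° at the transition state, against 360° before the turn and 359° after the turn. At the saddle point H8 and C5 straddle the carbonyl plane and lean toward O6. At the transition state the torsion O6-C7-N8-H8 comes to 66°; it is about 5° before the turn and about 175° after the turn. The torsion angle O6-C7-N8-C5 is about -175° before the turn, -67° at the saddle and about 5° after the turn.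

A: Does anything else move?

B: N8-C5 turns as well on the way. Before the turn the twist about N8-C5 (zero when flat) is about 60°, at the saddle point about 25°, after the turn about 25°. The group joined through C7-C2 turns as well. The torsion O6-C7-C2-C3 is about -115° before the turn, -163° in the transition structure and about -170° after the turn. Only one of the two paths over the top was computed.

A: How did the forecast fare?

B: The guess for the barrier in electronic energy, 13.5 kcal/mol, turned out 1.0 kcal/mol too high. The forecast of -5.5 kcal/mol for end minus start in electronic energy proved 0.1 kcal/mol too high. On the axis at the saddle point the forecaster offered 1.43 Å, which is 0.01 Å too short.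

A: OrbMol v2 imitates ωB97M-V/def2-TZVPD.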